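Bonds to make and break, from `CO[C:6]1=[N:2][C@H:7](c2ccc(F)cc2)[CH2:5]1>>CO[C:6](/[N:2]=[CH:7]/c1ccc(F)cc1)=[CH2:5]`: C5-C7 has to go, and C5-C6, N2-C7 and C6-N2 each change order. The step drawn here, read from left to right, is a four-electron ring opening of a 1-azetine.

Notes on the reactant: it is a four-membered ring of C5, C6, N2 and C7. Going round it, C6 is double-bonded to N2, N2 is single-bonded to C7, C7 is single-bonded to C5, and C5 is single-bonded to C6. C6 carries a methoxy group outside the ring, attached through oxygen, and bears no hydrogen. C7 carries one hydrogen and a para-fluorophenyl group, and it is the one stereocentre, drawn with a defined configuration. C5 is a plain methylene, with two hydrogens and no other substituent. N2 bears no substituent, just its two ring bonds. The aryl ring and the methoxy group stay as drawn on both sides.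

Now the changes. C5-C7 breaks, and the ring opens. C5-C6 rises to a double bond, N2-C7 rises to a double bond, and C6-N2 drops to a single bond. No atom pair gets a new connection, and no hydrogen changes its atom.

The product is an open chain with two new double bonds, joined through the single bond C6-N2. C5 is now a methylene end on C6, and C7 bears its hydrogen and aryl group with the stereocentre gone. The N2-C7 double bond is drawn with C6 and the aryl group on opposite sides.

Electronic energies in the gas phase, barriers from the reactant at its lowest located minimum; both levels on geometries from B3LYP-D3(BJ)/def2-SVP. 28.2 kcal/mol at B3LYP-D3(BJ)/def2-SVP, 27.0 kcal/mol at B3LYP-D3(BJ)/def2-TZVP: this step's barrier moves by -1.2 kcal/mol between the two. The class's own record, 328 steps computed alike: a median move of -1.3 kcal/mol, eight of ten from -1.7 kcal/mol to -0.7 kcal/mol: this step lies inside that span. A next step of this class computed alike: its barrier at B3LYP-D3(BJ)/def2-SVP plus the class's median, give or take 0.6 kcal/mol, is what to expect at B3LYP-D3(BJ)/def2-TZVP: it held in eight of ten or more of these steps. For this step too the sum came within the allowance: 26.9 kcal/mol, 0.1 kcal/mol from its barrier at B3LYP-D3(BJ)/def2-TZVP.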